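`COc1cccc([C:9]([CH:5]=[CH2:3])=[N+:8]=[N-:4])c1`

Three groups sit on C9 in the drawing, `COc1cccc([C:9]([CH:5]=[CH2:3])=[N+:8]=[N-:4])c1>>COc1cccc([C:9]2=[CH:5][CH2:3][N:4]=[N:8]2)c1`: the diazo unit through N8, a vinyl group through C5, and an aryl ring. The step drawn here, read from left to right, is a 1,5-electrocyclisation of a vinyldiazo compound to a 3H-pyrazole.

The reactant, `[CH2:3]=[CH:5][C:9](=[N+:8]=[N-:4])c1cccc(OC)c1`, is an open chain of five atoms, C3, C5, C9, N8 and N4, with the aryl group borne by the middle carbon. At one end stands N4, the terminal nitrogen of the diazo unit, drawn with a formal negative charge. Next to it is N8, drawn with the formal positive charge and bonded to C9. At the other end stands C3, a methylene carbon with two hydrogens and a double bond to C5. C5 carries one hydrogen and no other substituent, and C9 carries no hydrogen. The aryl group is a benzene ring with a methoxy group in the meta position. It lies outside the chain of reacting atoms, and its bonds are drawn the same on both sides of the arrow. The two ends of the chain, C3 and N4, are the atoms that get joined.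

The new bond is C3-N4. C3-C5 and C9-N8 drop to single bonds, and C5-C9 rises to a double bond. The product, `COc1cccc([C:9]2=[CH:5][CH2:3][N:4]=[N:8]2)c1`, carries no formal charges and has a new five-membered ring, with the aryl group on C9 and a methylene group at C3 bonded to N4.

The geometries come from B3LYP-D3(BJ)/def2-SVP; the barriers, electronic energies in the gas phase, count from the reactant at its lowest located minimum. This step's barrier is 24.2 kcal/mol at B3LYP/def2-SVP and 23.9 kcal/mol at B3LYP-D3(BJ)/def2-SVP: it moves by -0.3 kcal/mol. Over 54 steps of the class, computed alike, that change has a median of -0.3 kcal/mol; its middle eight tenths run from -0.7 kcal/mol to -0.1 kcal/mol: this step lies inside that span. A small median move, -0.3 kcal/mol: what counts on a next step of this class computed alike is the allowance, 0.4 kcal/mol around the barrier at B3LYP/def2-SVP with the median added: it held in eight of ten or more of these steps. For this step the sum is 23.9 kcal/mol and the barrier at B3LYP-D3(BJ)/def2-SVP 23.9 kcal/mol: 0.0 kcal/mol apart, within the allowance; with nothing added the two barriers lie 0.3 kcal/mol apart; this step is one of the 54 steps counted.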